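I start with what is drawn. The reactant is `N#Cc1cccc([C:3]2=[CH:7][CH:5]=[CH:9]C[CH2:6]2)c1`. A six-membered ring carries an aryl group on C3, and that aryl ring bears a cyano group at a position away from the reacting atoms. C3 is double-bonded to C7. C7 is joined to C5, and C5 is double-bonded to C9. On the other side of C3 sits C6, a saturated carbon that holds H6. One unlabelled methylene carbon links C9 and C6 and closes the ring.

Now the product, `N#Cc1cccc([C:3]2=[CH:6]C[CH2:9][CH:5]=[CH:7]2)c1`. The former H6 stands on C9. I list the changes. H6-C6 breaks. H6-C9 forms. C6-C3 rises to a double bond. C3-C7 drops to a single bond. C7-C5 rises to a double bond. C5-C9 drops to a single bond. The aryl group stays on C3 throughout.

What would one expect from this alone? The forecaster reasoned that a hydrogen moving across the diene chain from one end to the other should pass through one cyclic arrangement with the hydrogen shared between the two carbons. It reasoned that no intermediate could exist, so the path would run in one stage. The forecaster thought the ring would pin the hydrogen near the midpoint between C6 and C9, so the transition state was expected to be central. The forecaster argued that the old bond to hydrogen should loosen before the new one could gather density, so H6-C6 was expected to change before H6-C9. As for the height, the forecaster thought the ring would resist bringing the termini close and that conjugation would be partly lost at the top.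

Now I walk the path. I fix my terms: by bond order is meant the Wiberg bond order in the IAO basis, by charge the IAO charge. I also fix the energy convention: energies are given in electronic energy at B3LYP-D3(BJ)/def2-SVP in the gas phase, unless something else is named, and a barrier is counted from the minimum at the reactant end of the path.

I go to the top and look at where H6 stands between its two carbons. In the calculation, 50% into the stretch of the path in which the bonds change, the electronic energy at B3LYP-D3(BJ)/def2-SVP in the gas phase stands at 44.6 kcal/mol above the minimum at the reactant end of the path; H6-C9 is 1.51 Å long (bond order 0.44), H6-C6 is 1.53 Å long (0.43). That settles where the saddle point is: the transition state lies at 50% of the stretch of the path in which the bonds change. The blind forecast that the transition state would be central holds: judged by how far the bond changes have come, the transition state is central.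

Next question: which of the two bonds to hydrogen moves when? I check each bond's midpoint. For the old bond, H6-C6 reaches half of its change at 48% of the stretch of the path in which the bonds change. For the new bond, H6-C9 reaches half of its change at 52% of that stretch. On the sequence, the blind forecast that H6-C6 would change before H6-C9 along the path does not hold: along the path H6-C6 and H6-C9 change together.

I move on toward the product end and look at the same two distances again. There, 93% into the stretch of the path in which the bonds change, the electronic energy at B3LYP-D3(BJ)/def2-SVP in the gas phase stands at 22.4 kcal/mol above the minimum at the reactant end of the path; H6-C9 is 1.13 Å long (bond order 0.86), H6-C6 is 2.01 Å long (0.05). Is there any stop between the two ends? The blind forecast that the path would run in one stage holds: the path has a single stage.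

Last, the height. The climb comes out as a 44.6 kcal/mol barrier in electronic energy above the minimum at the reactant end of the path at B3LYP-D3(BJ)/def2-SVP in the gas phase. A second level on the same geometry yields a 45.3 kcal/mol barrier in electronic energy above the minimum at the reactant end of the path at ωB97M-V/def2-TZVP//B3LYP-D3(BJ)/def2-SVP in the gas phase. Regarding the height, the blind forecast of 36.0 kcal/mol for the barrier in electronic energy above the minimum at the reactant end of the path at B3LYP-D3(BJ)/def2-SVP in the gas phase was 8.6 kcal/mol too low.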